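In the pyrone `O=c1o[cH:4][c:9](C(F)(F)F)[cH:8][cH:5]1` a trifluoromethyl group stands on C9, right beside the reacting carbon C4, and in the alkyne `FC(F)[C:3]#[CH:1]` a difluoromethyl group stands directly on the reacting carbon C3; the product side is drawn as `O=C1O[C@H:4]2[C:9](C(F)(F)F)=[CH:8][C@@H:5]1[CH:1]=[C:3]2C(F)F`. As drawn, from left to right, this step is a Diels-Alder reaction of a 2-pyrone with an alkyne.

The pyrone ring has six atoms. C4 carries one hydrogen and is bonded to the ring oxygen and to C9. C5 also carries one hydrogen and is bonded to the carbonyl carbon and to C8. In the alkyne, C1 carries the one hydrogen. On the product side, C5-C1 is a new bond, joining the carbon beside the carbonyl to the hydrogen-bearing alkyne carbon. C4-C3 is the other new bond, joining the carbon beside the ring oxygen to the carbon with the difluoromethyl group. C4 now has two carbon neighbours with fluorinated groups, C3 and C9. Drawn with alternating bonds, the pyrone has C9-C4 and C5-C8 as its carbon-carbon double bonds, and each drops to a single bond. C8-C9 rises to a double bond, and the triple bond C1-C3 drops to a double bond. No link between two atoms is gone outright. The product is a bridged bicyclic lactone with C4 and C5 as bridgeheads, joined by three two-atom bridges: the ester unit, the pair C9 and C8, and the pair C3 and C1. Each bridgehead is drawn as a stereocentre.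

All energies are electronic energies in the gas phase; a reaction energy is the difference between the separate, relaxed molecules of the two sides; both levels are run on one set of geometries, from B3LYP-D3(BJ)/def2-SVP. At B3LYP-D3(BJ)/def2-SVP this step's reaction energy is -43.3 kcal/mol; at ωB97M-V/def2-TZVP it is -44.5 kcal/mol; the shift is -1.2 kcal/mol. Within the class, over 389 counted steps, the median shift is -2.1 kcal/mol, with eight of ten between -3.2 kcal/mol and -1.2 kcal/mol; this step, one of those counted, lies at the upper end of that span. For a further step of this class, take 2.1 kcal/mol off the value at B3LYP-D3(BJ)/def2-SVP, and the result estimates its reaction energy at ωB97M-V/def2-TZVP, give or take 1.1 kcal/mol (how far the span above reaches from its median); it is the shift's spread that the margin measures: how near either level comes to the true value is another matter. This step by the rule: -43.3 kcal/mol less 2.1 kcal/mol comes to -45.4 kcal/mol, where ωB97M-V/def2-TZVP gives -44.5 kcal/mol; the difference, 0.9 kcal/mol, is inside the margin.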